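Let us look at what sits around the reacting atoms in `C[C:6](=[O:8])[N:1](C)[SiH2:4]c1ccccc1>>C/[C:6]([O:8][SiH2:4]c1ccccc1)=[N:1]\C`. Si4 carries a phenyl group and two hydrogens, and it stands on N1. N1 also bears a methyl group and is joined to C6, which carries a second methyl group and the oxygen O8.

As drawn, from left to right, this step is a 1,3-shift of a silyl group from nitrogen to oxygen.

On the board, Si4-O8 forms and Si4-N1 breaks, while N1-C6 rises to a double bond and C6-O8 drops to a single bond.

How high should the climb be, judged from these structures alone? The forecaster pictured silicon midway between nitrogen and oxygen at the saddle point. It reasoned that silicon would accept five neighbours readily. The forecaster expected the oxygen lone pair to stand close to silicon already, and it expected the two hydrogens to make silicon more electrophilic. It judged that the tight ring and the partial loss of amide conjugation should still cost energy. For the overall balance, the forecaster reasoned that the silicon-oxygen bond would be stronger than the silicon-nitrogen bond. It expected this affinity to outweigh the loss of amide conjugation, and it concluded that the product should lie below the reactant.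

Before the first number, we fix the convention: barriers are counted from the reactant at its lowest located minimum; unless something else is named they are given in electronic energy, in the gas phase, at ωB97M-V/def2-TZVP//B3LYP-D3(BJ)/def2-SVP. Our starting figure is a barrier of 12.0 kcal/mol in electronic energy above the reactant at its lowest located minimum at ωB97M-V/def2-TZVP//B3LYP-D3(BJ)/def2-SVP in the gas phase. The blind forecast of 21.0 kcal/mol for the barrier in electronic energy above the reactant at its lowest located minimum at ωB97M-V/def2-TZVP//B3LYP-D3(BJ)/def2-SVP in the gas phase lies 9.0 kcal/mol over the calculated value.

Now we go through the kinds of energy, beginning from that bare electronic figure. With zero-point energy we reach a barrier of 11.2 kcal/mol in electronic energy with zero-point energy above the reactant at its lowest located minimum at ωB97M-V/def2-TZVP//B3LYP-D3(BJ)/def2-SVP in the gas phase. Enthalpy brings us to a barrier of 11.0 kcal/mol in enthalpy above the reactant at its lowest located minimum at ωB97M-V/def2-TZVP//B3LYP-D3(BJ)/def2-SVP in the gas phase. Free energy with harmonic modes stands at a barrier of 10.9 kcal/mol in free energy (harmonic, 1 atm) above the reactant at its lowest located minimum at ωB97M-V/def2-TZVP//B3LYP-D3(BJ)/def2-SVP in the gas phase. Treating the low modes after Grimme gives a barrier of 11.3 kcal/mol in free energy (low modes after Grimme, 1 atm) above the reactant at its lowest located minimum at ωB97M-V/def2-TZVP//B3LYP-D3(BJ)/def2-SVP in the gas phase.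

A standard state is the reference concentration of a dissolved species at which its free energy is quoted. On that footing the harmonic free energy comes to a barrier of 10.9 kcal/mol in free energy (harmonic, 1 M) above the reactant at its lowest located minimum at ωB97M-V/def2-TZVP//B3LYP-D3(BJ)/def2-SVP in the gas phase. With the low modes after Grimme we have a barrier of 11.3 kcal/mol in free energy (low modes after Grimme, 1 M) above the reactant at its lowest located minimum at ωB97M-V/def2-TZVP//B3LYP-D3(BJ)/def2-SVP in the gas phase.

Now we turn to the level of theory. Keeping the structures of the saddle point and of the minima on both sides as B3LYP-D3(BJ)/def2-SVP gave them, the barrier in electronic energy above the reactant at its lowest located minimum in the gas phase is 14.3 kcal/mol at B3LYP-D3(BJ)/def2-SVP, 15.6 kcal/mol at ωB97X-D/6-311+G(d,p), 14.2 kcal/mol at ωB97X-D/def2-SVP and 12.0 kcal/mol at ωB97M-V/def2-TZVP. Set against B3LYP-D3(BJ)/def2-SVP, ωB97X-D/6-311+G(d,p)//B3LYP-D3(BJ)/def2-SVP raises the barrier, counted from the reactant at its lowest located minimum, by 1.3 kcal/mol, both in electronic energy in the gas phase. Set against B3LYP-D3(BJ)/def2-SVP, ωB97X-D/def2-SVP//B3LYP-D3(BJ)/def2-SVP moves the barrier, counted from the reactant at its lowest located minimum, by 0.1 kcal/mol, which counts as about the same, both in electronic energy in the gas phase.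

Where does the step lead? The path ends with a reaction energy of 4.0 kcal/mol in electronic energy between the minima at the two ends of the path at ωB97M-V/def2-TZVP//B3LYP-D3(BJ)/def2-SVP in the gas phase. The geometry's own level has a reaction energy of 5.5 kcal/mol in electronic energy between the minima at the two ends of the path at B3LYP-D3(BJ)/def2-SVP in the gas phase. The molecules apart give a reaction energy of 4.0 kcal/mol in electronic energy between the separate, relaxed molecules of the two sides at ωB97M-V/def2-TZVP//B3LYP-D3(BJ)/def2-SVP in the gas phase. The blind forecast of -4.0 kcal/mol for the reaction energy in electronic energy between the separate, relaxed molecules of the two sides at ωB97M-V/def2-TZVP//B3LYP-D3(BJ)/def2-SVP in the gas phase lies 8.0 kcal/mol under the calculated value.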